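`N#C[C:1]#[N+:2][O-:4].C[C:8](C1CC1)=[S:6]`

The ring in which the bonds change holds five atoms: C1, N2 and O4 of the one molecule, S6 and C8 of the other, in the reaction `N#C[C:1]#[N+:2][O-:4].C[C:8](C1CC1)=[S:6]>>C[C@@:8]1(C2CC2)[O:4][N:2]=[C:1](C#N)[S:6]1`. As drawn, from left to right, this step is a 1,3-dipolar cycloaddition of a nitrile oxide to a thiocarbonyl group. Two bonds form, C1-S6 and O4-C8, and these close the ring. S6-C8 drops to a single bond. C1-N2, drawn as a triple bond on the left, is a double bond on the right. The cyano group stays on C1, and C8 keeps its methyl and cyclopropyl groups. How high does the saddle point stand on the way to this ring? How far does that figure move when the kind of energy changes, when the level changes, and when a continuum medium is brought in?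

To begin with a reference, here the level is ωB97M-V/def2-TZVP//B3LYP-D3(BJ)/def2-SVP in the gas phase, energies are told in electronic energy and a barrier is measured from the separated molecules, save where something else is named. The saddle point then stands at a barrier that comes to 6.8 kcal/mol above the separated molecules, in electronic energy at ωB97M-V/def2-TZVP//B3LYP-D3(BJ)/def2-SVP in the gas phase. Zero-point energy is the first term to enter, and with it the calculation places the saddle point at a barrier that comes to 6.6 kcal/mol above the separated molecules, in electronic energy with zero-point energy at ωB97M-V/def2-TZVP//B3LYP-D3(BJ)/def2-SVP in the gas phase. At the level of the geometries, going from electronic energy to electronic energy with zero-point energy at B3LYP-D3(BJ)/def2-SVP in the gas phase moves the barrier, counted from the separated molecules, by 0.2 kcal/mol: the two values count as about the same. Enthalpy comes next, with a barrier that comes to 6.4 kcal/mol above the separated molecules, in enthalpy at ωB97M-V/def2-TZVP//B3LYP-D3(BJ)/def2-SVP in the gas phase. The matching shift is plain too: going from electronic energy to enthalpy at B3LYP-D3(BJ)/def2-SVP in the gas phase moves the barrier, counted from the separated molecules, by 0.4 kcal/mol: the two values count as about the same.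

The free energy of activation is the difference in Gibbs free energy between the saddle point and the reactants in their standard state, the quantity that enters the rate constant of transition state theory. For this step the harmonic treatment yields a barrier that comes to 17.4 kcal/mol above the separated molecules, in free energy (harmonic, 1 atm) at ωB97M-V/def2-TZVP//B3LYP-D3(BJ)/def2-SVP in the gas phase. As a shift, going from electronic energy to free energy (harmonic, 1 atm) at B3LYP-D3(BJ)/def2-SVP in the gas phase raises the barrier, counted from the separated molecules, by 10.6 kcal/mol. Treating the low modes after Grimme gives a barrier that comes to 18.0 kcal/mol above the separated molecules, in free energy (low modes after Grimme, 1 atm) at ωB97M-V/def2-TZVP//B3LYP-D3(BJ)/def2-SVP in the gas phase. The corresponding shift is stated the same way: going from electronic energy to free energy (low modes after Grimme, 1 atm) at B3LYP-D3(BJ)/def2-SVP in the gas phase raises the barrier, counted from the separated molecules, by 11.2 kcal/mol. The standard state is the remaining choice. The harmonic treatment then has a barrier that comes to 15.5 kcal/mol above the separated molecules, in free energy (harmonic, 1 M) at ωB97M-V/def2-TZVP//B3LYP-D3(BJ)/def2-SVP in the gas phase, and going from electronic energy to free energy (harmonic, 1 M) at B3LYP-D3(BJ)/def2-SVP in the gas phase raises the barrier, counted from the separated molecules, by 8.7 kcal/mol. With the low modes after Grimme the step has a barrier that comes to 16.1 kcal/mol above the separated molecules, in free energy (low modes after Grimme, 1 M) at ωB97M-V/def2-TZVP//B3LYP-D3(BJ)/def2-SVP in the gas phase, and going from electronic energy to free energy (low modes after Grimme, 1 M) at B3LYP-D3(BJ)/def2-SVP in the gas phase raises the barrier, counted from the separated molecules, by 9.3 kcal/mol.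

The geometries now stay fixed while the method of the single-point energy is exchanged. With the saddle point and the minima on both sides kept as optimised at B3LYP-D3(BJ)/def2-SVP, the barrier in electronic energy above the separated molecules in the gas phase comes to 3.7 kcal/mol at B3LYP-D3(BJ)/def2-SVP, 7.5 kcal/mol at M06-2X/6-31G(d), 9.5 kcal/mol at ωB97X-D/def2-TZVP and 6.8 kcal/mol at ωB97M-V/def2-TZVP. Set against the level of the geometries, in electronic energy in the gas phase, the change from B3LYP-D3(BJ)/def2-SVP to M06-2X/6-31G(d)//B3LYP-D3(BJ)/def2-SVP raises the barrier, counted from the separated molecules, by 3.8 kcal/mol. Likewise, in electronic energy in the gas phase, the change from B3LYP-D3(BJ)/def2-SVP to ωB97X-D/def2-TZVP//B3LYP-D3(BJ)/def2-SVP raises the barrier, counted from the separated molecules, by 5.8 kcal/mol.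

Continuum media come last. The barrier, counted from the separated molecules, rises by 2.2 kcal/mol on the way from the gas phase into a conductor-like polarizable continuum model of acetonitrile, at B3LYP-D3(BJ)/def2-SVP, in electronic energy, and the barrier, counted from the separated molecules, rises by 2.5 kcal/mol on the way from the gas phase into the SMD (solvation model based on density) continuum model of acetonitrile, at B3LYP-D3(BJ)/def2-SVP, in electronic energy. In the second solvent, the barrier, counted from the separated molecules, rises by 1.1 kcal/mol on the way from the gas phase into a conductor-like polarizable continuum model of toluene, at B3LYP-D3(BJ)/def2-SVP, in electronic energy, and the barrier, counted from the separated molecules, rises by 2.2 kcal/mol on the way from the gas phase into the SMD (solvation model based on density) continuum model of toluene, at B3LYP-D3(BJ)/def2-SVP, in electronic energy.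

The step has a reaction energy that comes to -28.0 kcal/mol between the minima at the two ends of the path, in electronic energy at B3LYP-D3(BJ)/def2-SVP in the gas phase. It also has a reaction energy that comes to -40.5 kcal/mol between the minima at the two ends of the path, in electronic energy at ωB97M-V/def2-TZVP//B3LYP-D3(BJ)/def2-SVP in the gas phase.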